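`CO/[CH:5]=[CH:6]/[CH:8]=[CH:9]/C.C[C:7]#[C:2]C#N>>CO[C@@H:5]1[CH:6]=[CH:8][C@H:9](C)[C:2](C#N)=[C:7]1C`

`C/[CH:9]=[CH:8]/[CH:6]=[CH:5]/CO.C[C:7]#[C:2]C#N>>C[C@H:9]1[CH:8]=[CH:6][C@@H:5](CO)[C:7](C)=[C:2]1C#N`

The pair shown is made of two reactions of a single class: each time, from left to right as drawn, a Diels-Alder reaction with an alkyne as the dienophile.

The single change between the two structures is the group on C5: the methoxy member carries a methoxy group there, bound through its oxygen, and the hydroxymethyl member carries a hydroxymethyl group, bound through its carbon. The left-hand side of each reaction holds two separate molecules. One is an open-chain diene with double bonds C6-C5 and C9-C8, linked by the single bond C8-C6, and with a methyl group on C9. The other is an alkyne with the triple bond C2-C7, a cyano group on C2 and a methyl group on C7. The right-hand side of each reaction holds one molecule with a ring of six carbon atoms: C5, C6, C8, C9, C2 and C7. In both members two bonds form, C9-C2 and C5-C7. C8-C6 rises to a double bond, C9-C8 and C6-C5 each drop to a single bond, and C2-C7 drops to a double bond. The varied group stands on C5 on both sides, directly on an atom whose bonds change: on an end of the diene on the left-hand side, and on a ring carbon at the new bond C5-C7 on the right-hand side.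

The structures of reactants and products were optimised once, at B3LYP-D3(BJ)/def2-SVP, and their harmonic frequencies come from that level too; only the kind of energy changes; level and medium stay B3LYP-D3(BJ)/def2-SVP and the gas phase; reaction energies are ranked with their signs, the more negative being the lower, and not ranked at 1.0 kcal/mol or less apart; both reaction energies are defined alike: the difference between the separate, relaxed molecules of the two sides, with the left-hand side subtracted; in the zero-point-corrected energy each molecule's electronic energy is raised by the zero-point energy of its harmonic vibrations. For the reaction energy in electronic energy the calculation returns -55.0 kcal/mol for the methoxy member and -60.7 kcal/mol for the hydroxymethyl member: a difference of 5.7 kcal/mol, and the hydroxymethyl member lies lower. The reaction energies in the zero-point-corrected energy are -50.3 kcal/mol (the methoxy member) and -55.5 kcal/mol (the hydroxymethyl member): the hydroxymethyl member is lower in reaction energy by 5.2 kcal/mol. The hydroxymethyl member's reaction energy less the methoxy member's equals the energy of an exchange on paper, in which the hydroxymethyl member's reaction runs forwards and the methoxy member's backwards. On going from electronic energy to the zero-point-corrected energy the reaction energy of the methoxy member shifts by +4.7 kcal/mol, the one of the hydroxymethyl member by +5.2 kcal/mol; that takes the difference from -5.7 kcal/mol to -5.2 kcal/mol: a change of 0.5 kcal/mol. The count for this class covers 112 pairs built from 157 reactions: the median shift of a reaction energy is 4.7 kcal/mol in size, the median change of a difference 0.2 kcal/mol; eight in ten differences change by 0.4 kcal/mol or less; a lower member can be named in electronic energy in 92 pairs: in the zero-point-corrected energy the same member is lower in 90, the other in none, and the call is too close in 2; this pair was itself counted for the class. For a pair of the class that was not counted, take the difference as it stands in electronic energy and use that value in the zero-point-corrected energy: eight pairs out of ten stay within 0.4 kcal/mol; the lower member stays the lower in 90 of 92 pairs that can be ranked; one reaction energy alone shifts by 4.7 kcal/mol in the median, at least double the 0.2 kcal/mol of a difference; the accuracy of the harmonic treatment is not what these counts test. The rule, applied to this pair, misses by 0.5 kcal/mol, outside the 0.4 kcal/mol allowed; in electronic energy as in the zero-point-corrected energy, the lower reaction energy belongs to the hydroxymethyl member.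

How often such an estimate holds was counted on some computed cases of the class; for further cases it may hold less often.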